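`C[C:2]#[N+:3][CH2-:8].Fc1ccc([C:5]#[CH:1])cc1>>C[C:2]1=[N:3][CH2:8][CH:1]=[C:5]1c1ccc(F)cc1`

`C[C:2]#[N+:3][CH2-:8].CC[C:5]#[CH:1]>>CC[C:5]1=[CH:1][CH2:8][N:3]=[C:2]1C`

The two reactions shown share their class: either one, taken from left to right as drawn, is a 1,3-dipolar cycloaddition of a nitrile ylide to an alkyne.

Both members share the same left-hand molecule, the nitrile ylide, in which C2 carries a methyl group and a triple bond to N3, and N3 is bonded to the methylene end C8, with a formal positive charge on N3 and a formal negative charge on C8. Its partner on the left-hand side is a terminal alkyne with the triple bond C5-C1, and C1 bears a hydrogen atom. In the 4-fluorophenyl member, C5 bears the 4-fluorophenyl group; in the ethyl member, C5 bears the ethyl group. The right-hand side of each member is one neutral molecule, a five-membered ring containing one nitrogen atom. Two bonds are new in it, C2-C5 and C8-C1, and no bond of the left-hand side is gone. C5-C1 is a double bond on the right-hand side, and the carbon-nitrogen triple bond appears there as a double bond. The group that changes between the members stands directly on C5, an atom whose bonds change, on both sides of the reaction: a ring carbon of the 4-fluorophenyl group or the methylene carbon of the ethyl group is bonded to C5, and the fluorine lies further off, at the ring position opposite that attachment.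

Reactants and products keep their gas-phase structures, and the solvent model is applied to these in a single-point calculation; a difference of 1.0 kcal/mol or less is too close to call; above that, the lower reaction energy is the more negative or less positive one; either member's reaction energy is a difference between the separate, relaxed molecules of the two sides: right-hand side less left-hand side; only the medium changes; the reaction energies stay electronic and at B3LYP-D3(BJ)/def2-SVP. The 4-fluorophenyl member has a reaction energy of -92.0 kcal/mol in the gas phase, the ethyl member one of -93.1 kcal/mol; the difference comes to 1.1 kcal/mol, and the lower value belongs to the ethyl member. For the reaction energy in a conductor-like polarizable continuum model of acetonitrile the calculation returns -91.4 kcal/mol for the 4-fluorophenyl member and -92.2 kcal/mol for the ethyl member: a difference of 0.8 kcal/mol, too close to call. The difference, the ethyl member's reaction energy less the 4-fluorophenyl member's, is what a formal exchange would cost or give: the ethyl member's reaction forwards together with the 4-fluorophenyl member's backwards. From the gas phase to the conductor-like model of acetonitrile, +0.6 kcal/mol is the shift of the 4-fluorophenyl member's reaction energy and +0.9 kcal/mol that of the ethyl member's; with its sign, the difference is -1.1 kcal/mol before and -0.8 kcal/mol after the change, 0.3 kcal/mol apart. For this class the count runs over 330 pairs, which draw on 305 reactions: the median shift of a reaction energy is 1.0 kcal/mol in size, the median change of a difference 0.3 kcal/mol; eight in ten differences change by 0.6 kcal/mol or less; a lower member can be named in the gas phase in 193 pairs: in the conductor-like model of acetonitrile the same member is lower in 177, the other in none, and the call is too close in 16; this pair is one of the pairs counted for the class. In the case of one more pair from this class, take the difference in the conductor-like model of acetonitrile to be its value in the gas phase: within 0.6 kcal/mol of that value eight times out of ten; of the 193 ranked pairs the ranking survives in 177; for a single reaction energy the median shift is 1.0 kcal/mol: at least twice a difference's 0.3 kcal/mol; agreement between the two settings is counted; the accuracy of the continuum model is a separate matter. This pair's own difference changes by 0.3 kcal/mol between the two settings, within the rule's 0.6 kcal/mol; the ethyl member lies lower in the gas phase, while in the conductor-like model of acetonitrile no lower member can be named.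

How often such an estimate holds was counted on some computed cases of the class; for further cases it may hold less often.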